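Let us begin with what is drawn on the board. We have `CC[N:6]=[N+:2]=[N-:5]`, with an ethyl group on N6, and N6 is bonded to N2, which is bonded to the end nitrogen N5. Beside it we have `c1cc([C:1]#[CH:7])co1`, where a furan ring sits on C1 and the terminal carbon C7 carries a hydrogen. N6 and C1 bear the groups; N5 and C7 carry neither.

Two nitrogen ends and two carbon ends can pair in two ways, and we write both down. One is `CC[N:6]=[N+:2]=[N-:5].c1cc([C:1]#[CH:7])co1>>CC[n:6]1[n:2][n:5][c:1](-c2ccoc2)[cH:7]1`, the substituted carbon at terminal nitrogen path: N6-C7 forms and N5-C1 forms, and the product `CC[n:6]1[cH:7][c:1](-c2ccoc2)[n:5][n:2]1` has the ethyl group and the furan ring on ring atoms set apart by C7. The other is `CC[N:6]=[N+:2]=[N-:5].c1cc([C:1]#[CH:7])co1>>CC[n:6]1[n:2][n:5][cH:7][c:1]1-c1ccoc1`, the substituted carbon at substituted nitrogen path: N6-C1 forms and N5-C7 forms, and in the product `CC[n:6]1[n:2][n:5][cH:7][c:1]1-c1ccoc1` the two groups stand on neighbouring ring atoms, N6 and C1. Each product closes a ring of five atoms.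

What would one expect from these structures alone? On the substituted carbon at substituted nitrogen path the two groups should approach each other, and a penalty should appear. The forecaster reasoned that N5 and C7 would make the better orbital match on that path, since these were the more reactive ends of the two partners. On the substituted carbon at terminal nitrogen path the two groups should stay apart, and that relief should help. The forecaster thought that bonding at the conjugated carbon C1 would be a drawback on that path. The forecaster expected that these two effects would roughly cancel, and that the two barriers would lie very close.

Now the barriers. Energies are given in electronic energy at ωB97M-V/def2-TZVP//B3LYP-D3(BJ)/def2-SVP in the gas phase and a barrier is counted from the separated molecules, unless something else is named. The blind forecast that the two barriers would come out about the same holds: the barrier in electronic energy above the separated molecules at ωB97M-V/def2-TZVP//B3LYP-D3(BJ)/def2-SVP in the gas phase on the substituted carbon at substituted nitrogen path, 19.1 kcal/mol, and that on the substituted carbon at terminal nitrogen path, 19.7 kcal/mol, are about the same. In the calculation, the barrier in electronic energy above the separated molecules at ωB97M-V/def2-TZVP//B3LYP-D3(BJ)/def2-SVP in the gas phase of the substituted carbon at terminal nitrogen path and that of the substituted carbon at substituted nitrogen path lie 0.6 kcal/mol apart, which counts as about the same. The substituted carbon at substituted nitrogen path and the substituted carbon at terminal nitrogen path lie too close to name a winner.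

Now we walk along each path to its transition state. The charges are IAO charges and the bond orders are of Wiberg's kind, in the IAO basis, at B3LYP-D3(BJ)/def2-SVP. The reacting atoms form a ring of five atoms in each transition state. How do the two new bonds share the work? N5-C7 and N6-C1 are about equally far along at the transition state of the substituted carbon at substituted nitrogen path, and at the transition state of the substituted carbon at terminal nitrogen path, N6-C7 and N5-C1 are about equally far along. The transition state is early in both paths.

Next we look at the two alkyne carbons, where the calculation shows C1 with a charge of -0.02 e at the transition state of the substituted carbon at substituted nitrogen path and C7 with a charge of -0.22 e. Across the fork the optimised structures have C1 with a charge of -0.05 e at the transition state of the substituted carbon at terminal nitrogen path and C7 with a charge of -0.21 e. The two paths are about the same in the mean share of their change in bond order that the two forming bonds have made, the charge on N6, the charge on N5 and the synchronicity, all at the transition state.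

Beyond the transition states lie the products, and the reaction energy in electronic energy between the separate, relaxed molecules of the two sides at ωB97M-V/def2-TZVP//B3LYP-D3(BJ)/def2-SVP in the gas phase on the substituted carbon at substituted nitrogen path, -74.5 kcal/mol, and that on the substituted carbon at terminal nitrogen path, -75.5 kcal/mol, are about the same. We finish with a second pair of barriers, and the barrier in electronic energy above the separated molecules at B3LYP-D3(BJ)/def2-SVP in the gas phase on the substituted carbon at substituted nitrogen path, 13.6 kcal/mol, and that on the substituted carbon at terminal nitrogen path, 14.2 kcal/mol, are about the same.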